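`[CH2:3]=[NH+:1][CH2-:6].CCO[CH:7]=[C:4](C)C`

Let us begin with the ring of atoms in which the bonds change: N1, C3, C7, C4 and C6, five atoms in all, and we draw them in that order around the board. The step as drawn is `[CH2:3]=[NH+:1][CH2-:6].CCO[CH:7]=[C:4](C)C>>CCO[C@@H:7]1[CH2:3][NH:1][CH2:6][C:4]1(C)C`. The step drawn here, read from left to right, is a 1,3-dipolar cycloaddition of an azomethine ylide to an alkene.

Take the left-hand side atom by atom. In the dipole, N1 is the middle atom: it carries a hydrogen and a formal positive charge, it is joined to C3 by a double bond and to C6 by a single bond, and C6 carries the formal negative charge. In the alkene, C7 holds the ethoxy group and one hydrogen, C4 holds two methyl groups, and a double bond joins these two carbons.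

Now the right-hand side. Two bonds form, C3-C7 and C6-C4, and they close the ring we began with. C3-N1 drops to a single bond, and C7-C4 drops to a single bond. N1 keeps its hydrogen and is neutral in the drawn product. C7 keeps the ethoxy group and becomes a stereocentre, and C4 keeps both methyl groups. The transition state on this path is exo.

Two conventions go on the board next. Energies are given in electronic energy at B3LYP-D3(BJ)/def2-SVP in the gas phase and a barrier is counted from the complex of the two partners, unless something else is named. Alongside that, the charges are IAO charges and the bond orders are of Wiberg's kind, in the IAO basis.

Now we walk along the path from the reactant end, with our eyes on C3-C7 and C6-C4. 26% into the stretch of the path in which the bonds change, the electronic energy at B3LYP-D3(BJ)/def2-SVP in the gas phase stands at 6.6 kcal/mol above the complex of the two partners; C3-C7 is 2.60 Å long (bond order 0.18), C6-C4 is 2.45 Å long (0.19). Where does the transition state lie? The transition state is reached at 33% of the stretch of the path in which the bonds change. How high is the transition state? The calculation finds a 7.1 kcal/mol barrier at B3LYP-D3(BJ)/def2-SVP in the gas phase, in electronic energy, above the complex of the two partners. Beside it stands an 8.5 kcal/mol barrier at ωB97M-V/def2-TZVP//B3LYP-D3(BJ)/def2-SVP in the gas phase, in electronic energy, above the complex of the two partners. How far have the forming bonds come at that saddle point, measured by bond order? The two forming bonds have made 26% of their change in bond order at the transition state, on average: by that measure (under 40% early, over 60% late) it is early; where it lies on the way, in per cent of the stretch, is another measure. Along the path the bonds change in one stage.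

We read C3-C7 and C6-C4 once again at the other edge of the stretch. 100% into the stretch of the path in which the bonds change, the electronic energy at B3LYP-D3(BJ)/def2-SVP in the gas phase stands at 46.6 kcal/mol below the complex of the two partners; C3-C7 is 1.75 Å long (bond order 0.90), C6-C4 is 1.60 Å long (0.94). From the point at 100% of that stretch the energy has 9.0 kcal/mol yet to fall to the minimum at the product end of the path. For the whole step we have a -55.6 kcal/mol reaction energy at B3LYP-D3(BJ)/def2-SVP in the gas phase, in electronic energy, between the minima at the two ends of the path. For steps of this kind the more reliable ωB97M-V/def2-TZVP puts the reaction energy about 9 kcal/mol lower than B3LYP-D3(BJ)/def2-SVP does, which would make it about -65 kcal/mol for this step.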